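Start with the groups around the reacting atoms in `C/C(C1OCCO1)=[C:9]1\[CH2:8][C:2](=O)[O:5]1>>CC(C1OCCO1)=[C:9]=[O:5].O=[C:2]=[CH2:8]`. C9 carries a double bond to an outer carbon, and that outer carbon bears a methyl group and the acetal carbon of a separate ring. This acetal ring has five members, two oxygens and three carbons, and its acetal carbon holds one hydrogen. C8, the neighbour of C9, is a plain methylene with two hydrogens and no other group. C2 is the carbonyl carbon of the ester, with its carbonyl oxygen outside the lactone ring. O5 is the ester oxygen that links C2 to C9. The lactone ring has four members, one oxygen and three carbons. The reaction cuts this ring into two molecules: C8-C9 breaks and C2-O5 breaks in the same step. One fragment is a ketene in which O5-C9 rises to a double bond, and C9 now bears double bonds to O5 and to the outer carbon. The other fragment is the unsubstituted ketene, in which C8-C2 rises to a double bond, and C2 now bears double bonds to C8 and to its carbonyl oxygen. This reaction's class has a card (the numbers of one class's reactions, counted together), which rests on 54 reactions of our own computing; each is, as drawn, a [2+2] cycloreversion of a 4-alkylidene beta-lactone to two ketenes; these reactions all start from a beta-lactone with no group at position 3 and an exocyclic double bond at position 4 whose outer carbon bears either one group or methyl and a second group, a 4-isopropylidene beta-lactone with one group at position 3, or a 4-methylene beta-lactone with methyl and a second group at position 3. Measured from the minimum at the reactant end of the path, every barrier here is an electronic energy at ωB97M-V/def2-TZVP//B3LYP-D3(BJ)/def2-SVP in the gas phase. Half of the card's barriers lie under 49.7 kcal/mol, half over it; the middle eight tenths reach from 45.1 kcal/mol to 54.1 kcal/mol. Tried on its own members, each left out in turn, the median of the others misses the calculated barrier by 2.6 kcal/mol on the mean; 52% of these estimates lie within two kcal/mol. For this reaction, left out of the count, the card says 49.6 kcal/mol. The barrier that the calculation finds for this reaction is 51.3 kcal/mol. Of the card's barriers eight in ten fill a range, and this one lies inside it. Estimate and calculation lie 1.7 kcal/mol apart, the estimate too low; on the mean the card errs by 2.6 kcal/mol, so this miss is the smaller. At the saddle point, eight of ten of the card's reactions show C8-C9 at 1.61 Å to 1.77 Å; estimate 1.65 Å, calculation 1.66 Å; eight of ten of the card's reactions show C2-O5 at 2.32 Å to 2.46 Å; estimate 2.41 Å, calculation 2.43 Å.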